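The ring of atoms in which the bonds change belongs to this reaction: `C/[CH:7]=[CH:3]/[CH:8]=[CH:5]/Cl.c1cc(C[CH:1]=[O:4])ccn1>>C[C@@H:7]1[CH:3]=[CH:8][C@H:5](Cl)[C@H:1](Cc2ccncc2)[O:4]1`. As drawn, from left to right, this step is a hetero-Diels-Alder reaction of a diene with a heterodienophile.

At the saddle point the reacting atoms form a ring of six: C5, C8, C3, C7, O4 and C1. The transition state is endo. Read from the structures, the chlorine-bearing end of the chain, C5, meets the carbonyl carbon C1, and the methyl-bearing end, C7, meets the carbonyl oxygen O4. Two bonds form, C5-C1 and C7-O4. C1-O4 drops to a single bond, as do C5-C8 and C3-C7, and C8-C3 rises to a double bond.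

Where was this saddle point found? It and the minima on both sides were optimised at B3LYP-D3(BJ)/def2-SVP in gas phase, and every other level is a single point on those geometries.

How high is the barrier, and what does each single point give? Unless the sentence names something else, read every energy as electronic energy at B3LYP-D3(BJ)/def2-SVP in the gas phase and every barrier as measured from the separated molecules. The step meets a 12.5 kcal/mol barrier at B3LYP-D3(BJ)/def2-SVP in the gas phase, in electronic energy, above the separated molecules. The single point that keeps the basis set of the geometry's level gives an 11.2 kcal/mol barrier at PBE0-D3(BJ)/def2-SVP//B3LYP-D3(BJ)/def2-SVP in the gas phase, in electronic energy, above the separated molecules. Two further single points share another basis set. The first of them gives a 17.2 kcal/mol barrier at M06-2X/6-311+G(d,p)//B3LYP-D3(BJ)/def2-SVP in the gas phase, in electronic energy, above the separated molecules. The second gives an 18.5 kcal/mol barrier at ωB97X-D/6-311+G(d,p)//B3LYP-D3(BJ)/def2-SVP in the gas phase, in electronic energy, above the separated molecules.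

What energy separates the two sides of the step? The calculation arrives at a reaction energy of -29.9 kcal/mol at B3LYP-D3(BJ)/def2-SVP in the gas phase, in electronic energy, between the separate, relaxed molecules of the two sides. Taking the single points in the same order, the first stands at a reaction energy of -37.2 kcal/mol at PBE0-D3(BJ)/def2-SVP//B3LYP-D3(BJ)/def2-SVP in the gas phase, in electronic energy, between the separate, relaxed molecules of the two sides. The next comes to a reaction energy of -32.8 kcal/mol at M06-2X/6-311+G(d,p)//B3LYP-D3(BJ)/def2-SVP in the gas phase, in electronic energy, between the separate, relaxed molecules of the two sides. The last comes to a reaction energy of -30.4 kcal/mol at ωB97X-D/6-311+G(d,p)//B3LYP-D3(BJ)/def2-SVP in the gas phase, in electronic energy, between the separate, relaxed molecules of the two sides.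

What separates each barrier from the one at the geometry's own level? Take the shared basis set of the geometry first: going from B3LYP-D3(BJ)/def2-SVP to PBE0-D3(BJ)/def2-SVP//B3LYP-D3(BJ)/def2-SVP, in electronic energy in the gas phase, lowers the barrier, counted from the separated molecules, by 1.3 kcal/mol. For the other basis set, going from B3LYP-D3(BJ)/def2-SVP to M06-2X/6-311+G(d,p)//B3LYP-D3(BJ)/def2-SVP, in electronic energy in the gas phase, raises the barrier, counted from the separated molecules, by 4.7 kcal/mol. Finally, going from B3LYP-D3(BJ)/def2-SVP to ωB97X-D/6-311+G(d,p)//B3LYP-D3(BJ)/def2-SVP, in electronic energy in the gas phase, raises the barrier, counted from the separated molecules, by 6.0 kcal/mol.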